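In the reactant `CC(=O)N(C)[C@@H:1](C)[C:5](=O)[CH:2]=[N+:7]=[N-:6]`, a single molecule, a diazo group sits on C2, and C2 stands next to the ketone carbon C5. C5 is bonded in turn to C1, a stereocentre that bears a methyl group and an amide nitrogen with acetyl and methyl substituents. The step, with its reacting atoms labelled, is `CC(=O)N(C)[C@@H:1](C)[C:5](=O)[CH:2]=[N+:7]=[N-:6]>>CC(=O)N(C)[C@@H:1](C)[CH:2]=[C:5]=O.[N:7]#[N:6]`. The step drawn here, read from left to right, is a Wolff rearrangement. The diazo unit is drawn as a chain of C2, N7 and N6 joined by double bonds, with the formal positive charge on N7 and the formal negative charge on N6. The product side holds two neutral molecules. One is the ketene `CC(=O)N(C)[C@@H:1](C)[CH:2]=[C:5]=O`; the other is dinitrogen `[N:7]#[N:6]`, made up of N7 and N6. The C2-N7 bond breaks, and N7-N6, drawn double in the reactant, is drawn triple in dinitrogen. C1-C5 is lost and C1-C2 forms: the carbon that carried the diazo group now carries C1. C5-C2, drawn single in the reactant, rises to a double bond in the ketene. The two cumulated double bonds of that ketene run from C2 through C5 to the oxygen. Each reaction energy is the difference between the separate, relaxed molecules of the two sides: what the product side has, less what the reactant side has; throughout this class one molecule becomes two; a single level serves throughout, B3LYP-D3(BJ)/def2-SVP in the gas phase, for geometries and harmonic frequencies too. This step has an electronic reaction energy of -19.9 kcal/mol; with zero-point energy it stands at -23.0 kcal/mol: a correction of -3.1 kcal/mol. Zero-point energy is what vibrations hold even at absolute zero; two molecules made from one have fewer vibrations together than the one had. Across all classes, over 8,144 computed steps in which one molecule becomes two (none larger than 24 non-hydrogen atoms), the median correction is -3.8 kcal/mol, four in five from -5.0 kcal/mol to -2.4 kcal/mol; without a class to go by, the estimate is the electronic reaction energy less 3.8 kcal/mol, give or take 1.4 kcal/mol. The 110 steps counted for this class have their median correction at -2.9 kcal/mol, and four in five of the corrections lie between -3.0 kcal/mol and -2.7 kcal/mol; this step lies under that range. Knowing the class sharpens the estimate: take 2.9 kcal/mol off the electronic reaction energy of a further step to reach the one with zero-point energy, margin 0.2 kcal/mol, that range's farthest reach from its median; such a margin covers the correction alone and says nothing of how accurate either reaction energy is. For this step the coarser estimate is -23.7 kcal/mol, the computed value -23.0 kcal/mol: 0.7 kcal/mol away, inside the coarser rule's margin of 1.4 kcal/mol. With the class's median instead, -19.9 kcal/mol less 2.9 kcal/mol makes -22.8 kcal/mol, 0.2 kcal/mol away from the computed -23.0 kcal/mol, inside the class's margin of 0.2 kcal/mol; on this step the class's rule is the closer of the two; since the class's margin is the longer side of the class's range, a step beyond the end nearer the median can still lie inside that margin. On the same geometries the more reliable ωB97M-V/def2-TZVP gives this step an electronic reaction energy of -31.9 kcal/mol.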